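Which bonds have to be made and which broken in `CC(=O)OC[C@:7]1([F:3])[N:9]=[N:2]1>>CC(=O)OC[C:7][F:3].[N:9]#[N:2]`?

The step drawn here, read from left to right, is a loss of dinitrogen from a diazirine to a carbene.

Two bonds break, C7-N9 and C7-N2, and you find no new bond between atoms that stand apart on the reactant side. What is the molecule on the left? It is a three-membered ring of C7, N9 and N2, with a double bond between the two nitrogen atoms. What does the ring carry? Its one carbon, C7, bears the fluorine F3 and a methylene group, and the oxygen on that methylene group belongs to an acetate ester. What stands on the right? Two separate molecules. One is dinitrogen, `[N:9]#[N:2]`, in which N9-N2 is a triple bond. The other is the carbene `CC(=O)OC[C:7][F:3]`, in which C7 holds two neighbours and no ring remains.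

The level is B3LYP-D3(BJ)/def2-SVP in the gas phase, for geometries and harmonic frequencies too; for both reaction energies the reactant side's energy is taken off the product side's: a difference between the separate, relaxed molecules of the two sides; throughout this class one molecule becomes two. The electronic reaction energy of this step, 11.8 kcal/mol, becomes 7.5 kcal/mol with zero-point energy: the correction amounts to -4.3 kcal/mol. Zero-point energy is what vibrations hold even at absolute zero; two molecules made from one have fewer vibrations together than the one had. Over 8,144 computed steps of every class in which one molecule becomes two (up to 24 non-hydrogen atoms), the corrections centre on a median of -3.8 kcal/mol, with four in five between -5.0 kcal/mol and -2.4 kcal/mol; where no class is known, take 3.8 kcal/mol off the electronic reaction energy and keep a margin of 1.4 kcal/mol. -4.1 kcal/mol is the median correction of 107 counted steps of this one class; four in five of them lie from -4.4 kcal/mol to -3.2 kcal/mol; the step told here stands inside that range. The class's rule gives a further step's reaction energy with zero-point energy as its electronic reaction energy less 4.1 kcal/mol, give or take 0.9 kcal/mol, as far as that range reaches from the median; a margin here is on the correction alone, not on the reaction energy's own accuracy. On this step, by the count of molecules alone, 11.8 kcal/mol less 3.8 kcal/mol gives 8.0 kcal/mol, 0.5 kcal/mol from the computed 7.5 kcal/mol: inside the count's margin of 1.4 kcal/mol. By the class's median, 11.8 kcal/mol less 4.1 kcal/mol, the estimate for this step is 7.7 kcal/mol: a gap of 0.2 kcal/mol to the computed 7.5 kcal/mol, inside the class's margin of 0.9 kcal/mol; here the class's rule comes nearer. This step's electronic reaction energy is better taken from ωB97M-V/def2-TZVP, which on the same geometries gives +5.4 kcal/mol.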